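Start with the drawing, as you would at the bench with a pencil. `N#C[C:7]#[N+:9][O-:1]` is a nitrile oxide with C7, N9 and O1 in a row. C7 carries a cyano group, N9 holds the positive formal charge and O1 the negative one. Its partner `COC(=O)[C:3]1=[CH:6]CCC1=O` is a five-membered ring ketone with one double bond, running from C3 to C6. C3 carries the ester group and is bonded directly to the ketone carbon of the ring. C6 carries one hydrogen and a ring methylene, and a second methylene links that one to the ketone carbon. C3 has no hydrogen on it at all, and the two ends of the double bond plainly differ.

The nitrile oxide can add across this double bond in two ways, and each way forms two new bonds and closes a five-membered ring of C3, C6, C7, N9 and O1. One way is the methoxycarbonyl-bearing carbon at carbon path: `N#C[C:7]#[N+:9][O-:1].COC(=O)[C:3]1=[CH:6]CCC1=O>>COC(=O)[C@:3]12C(=O)CC[C@H:6]1[O:1][N:9]=[C:7]2C#N`. Here the new bonds are C7-C3 and O1-C6. The other way is the methoxycarbonyl-bearing carbon at oxygen path: `N#C[C:7]#[N+:9][O-:1].COC(=O)[C:3]1=[CH:6]CCC1=O>>COC(=O)[C@@:3]12C(=O)CC[C@@H:6]1[C:7](C#N)=[N:9][O:1]2`. Here the new bonds are C7-C6 and O1-C3. On both paths C3-C6 drops to a single bond, C7-N9 drops from a triple to a double bond, and the cyano group stays on C7. The ester group stays on C3, which ends up bonded to C7 on one path and to O1 on the other.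

The forecaster mistakenly reasoned that the matched electronic pairing would be C7 with C6 and O1 with C3, whereas by polarity the nucleophilic O1 matches C6, and C7 matches C3. It reasoned that the oxygen end would prefer the more substituted carbon, C3, which it mistook for the more electron-deficient one; the ester and ketone in fact make C6 the electron-deficient end. The forecaster argued that a carbon-carbon bond at C3 would force the cyano-bearing carbon against the ester group and the ring ketone. It judged that the slim oxygen would cost little at that same carbon. The forecaster expected that the path with O1 bonding to C3 would have the lower barrier.

What follows is electronic energy at ωB97M-V/def2-TZVP on geometries from B3LYP-D3(BJ)/def2-SVP in the gas phase wherever nothing else is named, with each barrier counted from the separated molecules. On the barriers, the blind forecast that the methoxycarbonyl-bearing carbon at oxygen path would have the lower barrier does not hold: the barrier in electronic energy above the separated molecules at ωB97M-V/def2-TZVP//B3LYP-D3(BJ)/def2-SVP in the gas phase on the methoxycarbonyl-bearing carbon at oxygen path, 12.9 kcal/mol, and that on the methoxycarbonyl-bearing carbon at carbon path, 11.9 kcal/mol, are about the same.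

Next, the forming bonds at each saddle point. In the calculation, the saddle point with C7 meeting C3 shows lengths of 2.24 Å for C7-C3 and 2.21 Å for O1-C6 at the transition state of the methoxycarbonyl-bearing carbon at carbon path. The optimised structure on the other path shows lengths of 2.11 Å for C7-C6 and 2.42 Å for O1-C3 at the transition state of the methoxycarbonyl-bearing carbon at oxygen path.

Now the two barriers side by side. The barrier in electronic energy above the separated molecules at ωB97M-V/def2-TZVP//B3LYP-D3(BJ)/def2-SVP in the gas phase of the methoxycarbonyl-bearing carbon at carbon path and that of the methoxycarbonyl-bearing carbon at oxygen path lie 0.9 kcal/mol apart, which counts as about the same. The methoxycarbonyl-bearing carbon at carbon path and the methoxycarbonyl-bearing carbon at oxygen path lie too close to name a winner.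

What about the two saddle points themselves? How far have the new bonds come at each one? The bond orders are of Wiberg's kind, in the IAO basis, at B3LYP-D3(BJ)/def2-SVP. Set side by side, the mean share of their change in bond order that the two forming bonds have made at the transition state of the methoxycarbonyl-bearing carbon at oxygen path, 27%, and that at the transition state of the methoxycarbonyl-bearing carbon at carbon path, 28%, are about the same. The transition state is early in both paths.

Do the two new bonds keep pace with each other? The synchronicity at the transition state of the methoxycarbonyl-bearing carbon at oxygen path, 0.70, is smaller than that at the transition state of the methoxycarbonyl-bearing carbon at carbon path, 0.97. Bond by bond, at the transition state of the methoxycarbonyl-bearing carbon at carbon path, O1-C6 and C7-C3 are about equally far along, and C7-C6 is further along than O1-C3 at the transition state of the methoxycarbonyl-bearing carbon at oxygen path.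

The two paths end in different products, `COC(=O)[C@]12C(=O)CC[C@H]1ON=C2C#N` and `COC(=O)[C@]12ON=C(C#N)[C@H]1CCC2=O`. Comparing each product with the starting molecules, the reaction energy in electronic energy between the separate, relaxed molecules of the two sides at ωB97M-V/def2-TZVP//B3LYP-D3(BJ)/def2-SVP in the gas phase on the methoxycarbonyl-bearing carbon at oxygen path, -44.8 kcal/mol, is higher than that on the methoxycarbonyl-bearing carbon at carbon path, -47.5 kcal/mol.

For a second reading of the two barriers, the barrier in electronic energy above the separated molecules at B3LYP-D3(BJ)/def2-SVP in the gas phase on the methoxycarbonyl-bearing carbon at oxygen path, 9.0 kcal/mol, and that on the methoxycarbonyl-bearing carbon at carbon path, 8.4 kcal/mol, are about the same.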